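`CO/[CH:7]=[CH:9]/[O:5][CH2:3][CH:4]=[CH2:1]`

The ring of atoms where the bonds change runs C7, C9, O5, C3, C4, C1 and back to C7: six atoms, boat-shaped at the saddle point. In the reactant `CO/[CH:7]=[CH:9]/[O:5][CH2:3][CH:4]=[CH2:1]` these atoms are an open chain, and its two ends, C7 and C1, are unbonded. Reading along the chain: C7 carries a methoxy group and one hydrogen and is double-bonded to C9. C9 carries one hydrogen and is bonded to O5. O5 is bonded to the methylene carbon C3, C3 is bonded to C4, and C4 carries one hydrogen and is double-bonded to the methylene end C1. O5 is an ether oxygen with a two-carbon alkene arm on one side and a three-carbon arm on the other. The methoxy group and O5 are drawn trans across the double bond between C7 and C9. C7 is the only ring atom that carries a group; the three-carbon arm has no substituent.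

In one step, the new bond C7-C1 forms and O5-C3 breaks. The other four ring bonds change order: C9-O5 rises to a double bond, C3-C4 rises to a double bond, C7-C9 drops to a single bond, and C4-C1 drops to a single bond.

The product is the aldehyde `CO[C@@H:7]([CH2:1][CH:4]=[CH2:3])[CH:9]=[O:5]`. C9 is the carbonyl carbon, keeps its hydrogen, and has O5 as its carbonyl oxygen. Next to it stands C7, now a stereocentre drawn as one stereoisomer, with four different substituents: the methoxy group, its hydrogen, C9 and the methylene carbon C1. From C1 the chain runs on to C4 and ends at C3, now the methylene end of a terminal alkene. The three-carbon arm has moved from oxygen to carbon and is attached through its other end. The methoxy group stays on C7 and is the only ether left in the molecule.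

54 reactions that we have computed ourselves make up a card of this reaction's class: each, as drawn, a Claisen-type [3,3]-sigmatropic rearrangement of an allyl vinyl or allyl aryl ether, sulfide or amine, each with a path that joins its two ends; all of them are computed here along the path that passes through a boat-shaped saddle point, start from a 1-substituted allyl vinyl ether, and vary in the (E) group on the end carbon of the vinyl part. Energies are electronic energies at ωB97M-V/def2-TZVP//B3LYP-D3(BJ)/def2-SVP in the gas phase; a barrier counts from the minimum at the reactant end of the path. The card's barriers have a median of 36.1 kcal/mol; eight of ten lie between 34.3 kcal/mol and 37.4 kcal/mol. As an estimate for a member left out, the median of the others has a mean absolute error of 0.9 kcal/mol; for 94% of the members it lies within two kcal/mol. Left out in its turn, this reaction is given 36.1 kcal/mol. Calculated, the barrier is 34.4 kcal/mol. Among the card's barriers this one lies at the lower edge of the span that holds eight of ten. The estimate came out 1.7 kcal/mol too high, a miss larger than the card's mean error of 0.9 kcal/mol. At the saddle point, C7-C1 measures 2.41 Å to 2.51 Å in eight of ten of the card's reactions, 2.45 Å by the card's estimate and 2.51 Å in the calculation; O5-C3 measures 1.98 Å to 2.04 Å in eight of ten of the card's reactions, 2.01 Å by the card's estimate and 2.05 Å in the calculation. The saddle point is central, judged by how far the bond changes have come.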